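In `C/[C:4](=[N:3]\CC#N)[O:5][c:1]1ccccc1>>C[C:4]([N:3](CC#N)[c:1]1ccccc1)=[O:5]`, the bond to be made is C1-N3 and the bond to be broken is C1-O5. The step drawn here, read from left to right, is a Chapman rearrangement. The molecule on the left is an aryl imidate built around C4, which carries a methyl group, a double bond to N3 and a single bond to O5. O5 bridges C4 and C1, and C1 is one carbon of a benzene ring that has no other substituent. N3 has two neighbours in this molecule: C4 and the methylene carbon of a cyanomethyl group, whose cyano group stands on that methylene carbon. The molecule on the right is an amide whose nitrogen bears a phenyl group. In it, N3 has three neighbours: C4, C1 and the methylene carbon. O5 has a single neighbour, C4. O5-C4 rises to a double bond, which is the carbonyl group of the amide, and C4-N3 drops to a single bond. The two molecules are isomers, and neither carries a formal charge on any atom. Both levels are run on one set of geometries, from B3LYP-D3(BJ)/def2-SVP; reaction energies are differences between the reactant and the product, each at its lowest located minimum; the comparison is of electronic energies in the gas phase. This step's reaction energy reads -19.2 kcal/mol at B3LYP/def2-SVP and -21.5 kcal/mol at B3LYP-D3(BJ)/def2-SVP; the shift is -2.3 kcal/mol. For this class (151 counted steps), the median shift is -2.4 kcal/mol and eight of ten fall between -3.4 kcal/mol and -1.7 kcal/mol; among those counted, this step lies inside that span. For a further step in this class, the class's rule gives that step's reaction energy at B3LYP-D3(BJ)/def2-SVP as the one at B3LYP/def2-SVP less 2.4 kcal/mol, usually to within 1.0 kcal/mol, as far as that span reaches from the median; what the margin covers is the shift's spread among the counted steps, not the error of either level. Worked on this step, -19.2 kcal/mol less 2.4 kcal/mol makes -21.6 kcal/mol, against -21.5 kcal/mol at B3LYP-D3(BJ)/def2-SVP; the two values lie 0.1 kcal/mol apart, inside the margin.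

How often such an estimate holds was counted on some computed cases of the class; for further cases it may hold less often.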